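`CS(=O)(=O)[C:4]([CH:9]=[CH2:8])=[CH2:2].FC(F)C[CH:1]=[O:5]`

Every member starts from the same diene, `CS(=O)(=O)[C:4]([CH:9]=[CH2:8])=[CH2:2]`. A methylsulfonyl group sits on C4, C2 is the methylene end right beside it, and C9 and C8 form the vinyl arm on the other side of C4. The partner is an aldehyde whose carbonyl carbon C1 carries a methylene carbon, and that methylene bears the group that varies. The difluoromethyl member shows the whole change as drawn: `CS(=O)(=O)[C:4]([CH:9]=[CH2:8])=[CH2:2].FC(F)C[CH:1]=[O:5]>>CS(=O)(=O)[C:4]1=[CH:9][CH2:8][C@@H:1](CC(F)F)[O:5][CH2:2]1`.

What changes in each reaction? C8-C1 forms and C2-O5 forms, and a six-membered ring closes in the product as drawn. C1-O5, C4-C2 and C8-C9 drop to single bonds, and C9-C4 rises to a double bond.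

How do the members differ? Two carry a furan ring on that methylene: the 2-furyl member is joined through the ring carbon next to the ring oxygen, the 3-furyl member through the carbon one position away. The other two carry fluorine. The fluoro member has it on the methylene carbon itself, right next to C1, while the difluoromethyl member has two fluorines on the next carbon out.

What might one foresee from these drawings alone? The forecaster reasoned that the sulfonyl group would make the diene the electron-poor partner. It reasoned that anything draining electron density from the carbonyl should raise the barrier. The fluoro member was expected to stand highest, with its inductive pull on the carbonyl the strongest. The difluoromethyl member should sit just below it, with two fluorines but a weaker pull from one carbon further away. Both furyl members should stand clearly lower, since their rings would leave the carbonyl undrained and could offer favorable contact with the diene. The forecaster judged that the 2-furyl ring would give slightly better contact than the 3-furyl ring, and that the 2-furyl member would come lowest with the 3-furyl member next.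

From here on the calculation speaks, and energies are given in electronic energy at ωB97M-V/def2-TZVP//B3LYP-D3(BJ)/def2-SVP in the gas phase and a barrier is counted from the separated molecules, unless something else is named.

How high are the barriers? The blind forecast that the barriers would rise in the order the 2-furyl member, the 3-furyl member, the difluoromethyl member and the fluoro member does not hold: in rising order of the barrier in electronic energy above the separated molecules at ωB97M-V/def2-TZVP//B3LYP-D3(BJ)/def2-SVP in the gas phase: the 2-furyl member, 18.0 kcal/mol, and the fluoro member, 18.7 kcal/mol, and the 3-furyl member, 18.9 kcal/mol, about the same; the difluoromethyl member, 20.3 kcal/mol. The four barriers span a range of 2.3 kcal/mol between the lowest and the highest value of the barrier in electronic energy above the separated molecules at ωB97M-V/def2-TZVP//B3LYP-D3(BJ)/def2-SVP in the gas phase in the series.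

Does the reaction energy change from member to member as well? In rising order of the reaction energy in electronic energy between the separate, relaxed molecules of the two sides at ωB97M-V/def2-TZVP//B3LYP-D3(BJ)/def2-SVP in the gas phase: the difluoromethyl member, -32.8 kcal/mol, and the fluoro member, -32.7 kcal/mol, about the same; the 2-furyl member, -30.7 kcal/mol, and the 3-furyl member, -30.2 kcal/mol, about the same.

And the geometry of the saddle points? The furyl members have 2.12 Å for C8-C1 and 1.92 Å for C2-O5 at the transition state of the 2-furyl member, and 2.12 Å for C8-C1 and 1.92 Å for C2-O5 at the transition state of the 3-furyl member. The fluorine-bearing members have 2.11 Å for C8-C1 and 1.94 Å for C2-O5 at the transition state of the difluoromethyl member, and 2.09 Å for C8-C1 and 1.95 Å for C2-O5 at the transition state of the fluoro member.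

How evenly do the two new bonds come on? For this question, by bond order is meant the Wiberg bond order in the IAO basis, at B3LYP-D3(BJ)/def2-SVP. The furyl pair shows a synchronicity of 0.97 at the transition state of the 2-furyl member, and a synchronicity of 0.96 at the transition state of the 3-furyl member. The fluorine-bearing pair shows a synchronicity of 0.99 at the transition state of the difluoromethyl member, and a synchronicity of 0.99 at the transition state of the fluoro member. Bond by bond, at the transition state of the 2-furyl member, C2-O5 and C8-C1 are about equally far along, and C8-C1 and C2-O5 are about equally far along at the transition state of the fluoro member.

How much of the bond making is done at that point? On average the two forming bonds stand at 43% of their change in bond order at the transition state of the 2-furyl member, and on average the two forming bonds stand at 44% of their change in bond order at the transition state of the 3-furyl member. For the other pair, on average the two forming bonds stand at 42% of their change in bond order at the transition state of the difluoromethyl member, and on average the two forming bonds stand at 42% of their change in bond order at the transition state of the fluoro member. Where, then, do the saddle points stand on the path? The transition state is central in all four members.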